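The 2-chlorophenyl member: `O=[c:8]1[o:4][c:6](-c2ccccc2Cl)[n:7][s:9]1>>O=[C:8]=[O:4].Clc1ccccc1[C:6]#[N+:7][S-:9]`. The methyl member: `C[c:6]1[n:7][s:9][c:8](=O)[o:4]1>>C[C:6]#[N+:7][S-:9].O=[C:8]=[O:4]`. Each of the two reactions drawn here, read from left to right, is a loss of carbon dioxide from a 1,3,4-oxathiazol-2-one to a nitrile sulfide.

The single change between the two structures is the group on C6: the 2-chlorophenyl member carries a 2-chlorophenyl ring there, the methyl member a methyl group. In the 2-chlorophenyl ring, the chlorine stands on the carbon next to the one bonded to C6. The rest of the two reactants is drawn alike. Each holds a five-membered ring running from C6 to O4, C8, S9, N7 and back to C6, and C8 also carries a doubly bonded oxygen outside the ring. In both reactions two ring bonds break, C6-O4 and S9-C8, and no bond forms between atoms that were unbonded. C8-O4 rises to a double bond, and C8 leaves with its two oxygens as carbon dioxide. The other product is the nitrile sulfide, where C6 and N7 are drawn with a triple bond, N7 with a positive charge and S9, bonded to N7 alone, with a negative charge. The varied group sits directly on a reacting atom: C6 is one end of the breaking C6-O4 bond, and the group stays on it in the nitrile sulfide.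

Both kinds of energy are asked on one set of geometries, optimised at B3LYP-D3(BJ)/def2-SVP, with the harmonic frequencies from there; every barrier below is computed at B3LYP-D3(BJ)/def2-SVP in the gas phase; gaps of 1.0 kcal/mol or less are left uncalled; the two barriers have one kind of zero: the reactant at its lowest located minimum; to get the zero-point-corrected energy, the harmonic vibrations' zero-point energy is added to the electronic energy. The 2-chlorophenyl member comes to a barrier of 31.0 kcal/mol in electronic energy, the methyl member to one of 33.5 kcal/mol: the two lie 2.5 kcal/mol apart, and the 2-chlorophenyl member has the lower barrier. In the zero-point-corrected energy, the 2-chlorophenyl member has a barrier of 29.0 kcal/mol and the methyl member one of 31.2 kcal/mol; the gap is 2.2 kcal/mol, and the lower barrier is the 2-chlorophenyl member's. The 2-chlorophenyl member's barrier moves by -2.0 kcal/mol from electronic energy to the zero-point-corrected energy, the methyl member's by -2.3 kcal/mol; the methyl member's barrier less the 2-chlorophenyl member's makes a gap of +2.5 kcal/mol before the change and of +2.2 kcal/mol after, a move of 0.3 kcal/mol. With 189 pairs of 157 reactions of this class counted, the sizes of the moves have these medians: 2.1 kcal/mol for a barrier, 0.1 kcal/mol for a gap; for eight of ten gaps the move is 0.1 kcal/mol or less; 73 of the pairs have a gap that is called in electronic energy: in the zero-point-corrected energy the order is kept in 69 of these, turned round in none and too close to call in 4; this pair is one of those counted. With a further pair of the class in view, the gap in the zero-point-corrected energy is usually found within 0.1 kcal/mol of the gap in electronic energy; a single barrier is another matter: its median move, 2.1 kcal/mol, is at least twice the gap's, 0.1 kcal/mol; none of these numbers says how accurate the harmonic treatment is. For this pair the gap's move is 0.3 kcal/mol: beyond the 0.1 kcal/mol of eight in ten; the pair's order holds: the 2-chlorophenyl member has the lower barrier in electronic energy and in the zero-point-corrected energy.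

How often such an estimate holds was counted on some computed cases of the class; for further cases it may hold less often.

Outside that comparison, on the same geometries, the more reliable ωB97M-V/def2-TZVP gives electronic barriers of 38.3 kcal/mol for the 2-chlorophenyl member and 40.1 kcal/mol for the methyl member.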